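The pentafluoroethyl member: `CC[C:5]#[N+:2][CH2-:9].FC(F)(F)C(F)(F)[CH:1]=[CH2:8]>>CC[C:5]1=[N:2][CH2:9][C@H:1](C(F)(F)C(F)(F)F)[CH2:8]1`. The acetoxy member: `CC[C:5]#[N+:2][CH2-:9].CC(=O)O[CH:1]=[CH2:8]>>CC[C:5]1=[N:2][CH2:9][C@@H:1](OC(C)=O)[CH2:8]1`. Taken from left to right as drawn, each of the two reactions is a 1,3-dipolar cycloaddition of a nitrile ylide to an alkene.

One swap separates them: the group on C1 is pentafluoroethyl in the pentafluoroethyl member and acetoxy in the acetoxy member. Left-hand side, two molecules. One is the nitrile ylide `[CH2-:9][N+:2]#[C:5]CC`, common to both members, with a triple bond between C5 and N2, a formal plus on N2 and a formal minus on the methylene end C9. The other is the alkene, C1 double-bonded to the terminal C8: `[CH2:8]=[CH:1]C(F)(F)C(F)(F)F` in the pentafluoroethyl member, `[CH2:8]=[CH:1]OC(C)=O` in the acetoxy member. Right-hand side, one neutral molecule with a five-membered ring: `CC[C:5]1=[N:2][CH2:9][C@H:1](C(F)(F)C(F)(F)F)[CH2:8]1` for the pentafluoroethyl member, `CC[C:5]1=[N:2][CH2:9][C@@H:1](OC(C)=O)[CH2:8]1` for the acetoxy member. The ring atoms are C5, N2, C9, C1 and C8. New on the right are two bonds, C5-C8 and C9-C1. Nothing breaks outright, but C8-C1 drops to a single bond, and C5 and N2 are joined by a double bond, with both formal charges gone. The changed group stands directly on C1 on both sides, an atom whose bonds change: an alkene carbon on the left, a ring carbon bonded to C9 and C8 on the right. Pentafluoroethyl is attached through carbon, acetoxy through its oxygen.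

The structures of reactants and products were optimised once, at B3LYP-D3(BJ)/def2-SVP, and both levels use them; either member's reaction energy is a difference between the separate, relaxed molecules of the two sides: right-hand side less left-hand side; lower means more negative or less positive, and a lower member is named only where the two differ by more than 1.0 kcal/mol; gas phase and electronic energy are common to the four reaction energies. The reaction energies at B3LYP-D3(BJ)/def2-SVP are -76.8 kcal/mol (the pentafluoroethyl member) and -72.9 kcal/mol (the acetoxy member), so that the pentafluoroethyl member lies 3.9 kcal/mol lower. For the reaction energy at B3LYP-D3(BJ)/def2-TZVP the calculation returns -70.0 kcal/mol for the pentafluoroethyl member and -68.5 kcal/mol for the acetoxy member: a difference of 1.5 kcal/mol, and the pentafluoroethyl member lies lower. The acetoxy member's reaction energy less the pentafluoroethyl member's equals the energy of an exchange on paper, in which the acetoxy member's reaction runs forwards and the pentafluoroethyl member's backwards. The shifts from B3LYP-D3(BJ)/def2-SVP to B3LYP-D3(BJ)/def2-TZVP are +6.8 kcal/mol (the pentafluoroethyl member) and +4.4 kcal/mol (the acetoxy member): the difference goes from +3.9 kcal/mol to +1.5 kcal/mol, a change of 2.4 kcal/mol. The count for this class covers 328 pairs built from 315 reactions: 0.5 kcal/mol is the median size of a difference's change, 5.0 kcal/mol that of a reaction energy's shift; in eight pairs out of ten the change is 1.1 kcal/mol or less; for the 225 pairs that can be ranked at B3LYP-D3(BJ)/def2-SVP, the ranking at B3LYP-D3(BJ)/def2-TZVP is the same in 195, reversed in none and too close to call in 30; this pair was itself counted for the class. For a pair of the class that was not counted, carry the difference at B3LYP-D3(BJ)/def2-SVP over unchanged; eight times out of ten the difference at B3LYP-D3(BJ)/def2-TZVP lies within 1.1 kcal/mol of that; the lower member stays the lower in 195 of 225 pairs that can be ranked; single reaction energies are shifted at least twice as much, 5.0 kcal/mol against 0.5 kcal/mol in the median; the accuracy of either level is not what these counts test. Carried over unchanged, this pair's difference would be off by 2.4 kcal/mol, outside the 1.1 kcal/mol allowed; the pentafluoroethyl member stays the lower member, at B3LYP-D3(BJ)/def2-SVP and at B3LYP-D3(BJ)/def2-TZVP.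

How often such an estimate holds was counted on some computed cases of the class; for further cases it may hold less often.

B3LYP-D3(BJ)/def2-TZVP puts the reaction energies too high: on the same geometries ωB97M-V/def2-TZVP gives -81.8 kcal/mol for the pentafluoroethyl member and -80.3 kcal/mol for the acetoxy member.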